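Groups at the reacting atoms, as drawn in `CC/[N:9]=[C:4](\c1ccncc1)[N:2](C)[C:1](C)=O>>CC[N:9](/[C:4](c1ccncc1)=[N:2]/C)[C:1](C)=O`: N2 carries a methyl group and an acetyl group, with C1 as the acetyl carbonyl carbon, and N9 carries an ethyl group. C4, the carbon between the two nitrogens, carries a pyridine ring, attached through the ring carbon opposite the ring nitrogen. As drawn, from left to right, this step is a 1,3-shift of an acyl group between the two nitrogens of an amidine.

Note to self, reading the left side atom by atom: C4 has a double bond to N9 and a single bond to N2. N2 has three single bonds, to C4, to C1 and to its methyl carbon. N9 has two neighbours, C4 and the methylene carbon of the ethyl group. C1 is bonded to N2, to its own methyl carbon and to the carbonyl oxygen. One molecule on each side, isomers of each other, and neither drawing has a formal charge.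

Now the changes. C1 passes from N2 to N9: C1-N9 forms and C1-N2 breaks. N2-C4 rises to a double bond. C4-N9 drops to a single bond. On the right, N9 is the nitrogen with three single bonds, to C4, to C1 and to the ethyl group. N2 now has two neighbours, C4 and its methyl carbon, and carries the double bond to C4.

The barriers told here are electronic energies, all at B3LYP-D3(BJ)/def2-SVP; the geometries are those optimised in the gas phase, and a solvent model enters by single-point energies on them; each barrier stands above the reactant at its lowest located minimum. The barrier of this step is 30.6 kcal/mol in the gas phase, 28.6 kcal/mol in a conductor-like polarizable continuum model of acetonitrile; the shift with the change of medium is -2.0 kcal/mol. Across the 86 steps counted in this class, the median shift of the barrier is -2.1 kcal/mol; eight of ten lie between -3.8 kcal/mol and -0.8 kcal/mol; this step is one of the counted; it lies within that span. Turning to a further step of this class, take 2.1 kcal/mol off the value in the gas phase, and the result estimates that step's barrier in the conductor-like model of acetonitrile, in most cases within 1.7 kcal/mol, the farthest that the span runs from its median; no error of a continuum model is in that margin, only the spread of the shift; at 1.7 kcal/mol the margin is over half of the median's 2.1 kcal/mol: the rule says which way the barrier shifts rather than how far. Carried out on this step, the rule gives 30.6 kcal/mol less 2.1 kcal/mol, that is 28.5 kcal/mol; in the conductor-like model of acetonitrile the calculation finds 28.6 kcal/mol, a distance of 0.1 kcal/mol, inside the margin; without the 2.1 kcal/mol of the rule the gap is 2.0 kcal/mol.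

How often such an estimate holds was counted on some computed cases of the class; for further cases it may hold less often.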